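Start with the ester `C[C:2](=[O:1])[O:4][C@@H:6](C(F)(F)F)[CH2:3]C#N`. C6 carries the ester oxygen O4, a trifluoromethyl group and one hydrogen of its own. Next door, C3 carries a cyano group, the hydrogen H3 and one further hydrogen. O4 leads to C2, the carbon of the acetate group, and C2 also bears the carbonyl oxygen O1. The second path starts from `C[C:2](=[O:1])[O:4][C@H:6](C(F)(F)F)[CH2:3]C#N`, the same atoms with C6 drawn in the opposite sense. The two drawings are mirror images, and either enantiomer can take either path.

Which bonds must change? The reaction as drawn is `C[C:2](=[O:1])[O:4][C@@H:6](C(F)(F)F)[CH2:3]C#N>>C[C:2]([OH:1])=[O:4].N#C/[CH:3]=[CH:6]/C(F)(F)F`. H3-O1 forms, H3-C3 breaks and C6-O4 breaks, all in the same step. C3-C6 rises to a double bond, O4-C2 rises to a double bond and C2-O1 drops to a single bond. The transition state on each path has the reacting atoms in a ring of six atoms: O1, C2, O4, C6, C3 and H3.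

What then divides the two paths? The bonds named above are the same on both, and the paths take their names from the alkene that each one leaves beside the acid `CC(=O)O`. The E-alkene path gives `N#C/C=C/C(F)(F)F`, with the cyano group and the trifluoromethyl group on opposite sides of the double bond. The Z-alkene path gives `N#C/C=C\C(F)(F)F`, with those two groups on one side.

Which path should have the lower barrier? The forecaster pictured the groups on C3 and C6 close to eclipsed at the transition state. It reasoned that on the E-alkene path the trifluoromethyl group would face only the small hydrogen that stays on C3. It reasoned that on the Z-alkene path the two groups would nearly eclipse each other. The forecaster argued that this approach would bring repulsion between the fluorines and the cyano nitrogen. It thought that the Z-alkene product would be the less stable one and that the transition state would inherit part of that penalty. It judged that the slender cyano group would limit the penalty. The forecaster expected that the E-alkene path would have the lower barrier, and that the gap would stay moderate.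

Unless something else is named, barriers are counted from the reactant at its lowest located minimum and given in electronic energy, in the gas phase, at ωB97M-V/def2-TZVP//B3LYP-D3(BJ)/def2-SVP. On the order of the two paths, the blind forecast that the E-alkene path would have the lower barrier holds: the barrier in electronic energy above the reactant at its lowest located minimum at ωB97M-V/def2-TZVP//B3LYP-D3(BJ)/def2-SVP in the gas phase on the Z-alkene path, 48.9 kcal/mol, is higher than that on the E-alkene path, 46.9 kcal/mol. The blind forecast of 2.0 kcal/mol for the gap by which the E-alkene path would lie below the other, both barriers taken in electronic energy above the reactant at its lowest located minimum at ωB97M-V/def2-TZVP//B3LYP-D3(BJ)/def2-SVP in the gas phase, came out exactly right, which counts as a hit.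

For the two rivals, the E-alkene path is favoured over the Z-alkene path, of the paths computed, and the barrier in electronic energy above the reactant at its lowest located minimum at ωB97M-V/def2-TZVP//B3LYP-D3(BJ)/def2-SVP in the gas phase of the E-alkene path lies 2.0 kcal/mol below that of the Z-alkene path.

What of the two sides of the reaction once the molecules have parted? The E-alkene path comes to a reaction energy of 18.6 kcal/mol in electronic energy between the separate, relaxed molecules of the two sides at ωB97M-V/def2-TZVP//B3LYP-D3(BJ)/def2-SVP in the gas phase on the E-alkene path. The Z-alkene path comes to a reaction energy of 20.9 kcal/mol in electronic energy between the separate, relaxed molecules of the two sides at ωB97M-V/def2-TZVP//B3LYP-D3(BJ)/def2-SVP in the gas phase on the Z-alkene path. Set next to each other, the reaction energy in electronic energy between the separate, relaxed molecules of the two sides at ωB97M-V/def2-TZVP//B3LYP-D3(BJ)/def2-SVP in the gas phase on the Z-alkene path, 20.9 kcal/mol, is higher than that on the E-alkene path, 18.6 kcal/mol.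

How far along the path do the saddle points stand? The answer comes in bond orders, and bond orders are Wiberg bond orders in the IAO basis, at B3LYP-D3(BJ)/def2-SVP. The transition state is central in both paths.

Where does the travelling hydrogen stand against the carbon-oxygen bond that breaks? At the E-alkene transition state, H3-C3 and H3-O1 are about equally far along, and at the E-alkene transition state, H3-O1 is further along than C6-O4. H3-C3 is further along than C6-O4 at the E-alkene transition state.

The other saddle point comes next. H3-C3 and H3-O1 are about equally far along at the Z-alkene transition state, and H3-O1 is further along than C6-O4 at the Z-alkene transition state. At the Z-alkene transition state, C6-O4 is less advanced than H3-C3.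

How do the two compare in bond progress? Side by side, the two paths are about the same in the mean share of their change in bond order that the three forming and breaking bonds have made, the share of its change in bond order that H3-O1 has made, the share of its change in bond order that H3-C3 has made, the share of its change in bond order that C6-O4 has made and the synchronicity, all at the transition state.

A second pair of barriers remains. The E-alkene path has a barrier of 43.0 kcal/mol in electronic energy above the reactant at its lowest located minimum at B3LYP-D3(BJ)/def2-SVP in the gas phase on the E-alkene path. The Z-alkene path has a barrier of 44.9 kcal/mol in electronic energy above the reactant at its lowest located minimum at B3LYP-D3(BJ)/def2-SVP in the gas phase on the Z-alkene path. Put as a comparison, the barrier in electronic energy above the reactant at its lowest located minimum at B3LYP-D3(BJ)/def2-SVP in the gas phase on the E-alkene path, 43.0 kcal/mol, is lower than that on the Z-alkene path, 44.9 kcal/mol.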